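In `Fc1cc(F)cc([C:11]2=[CH:8][CH2:10][CH:2]=[CH:3][CH2:1]2)c1>>Fc1cc(F)cc(-[c:11]2[cH:8][cH:10][cH:2][cH:3][cH:1]2)c1.[H][H]` the aryl ring with its two fluorines, one in each meta position, stands on C11, and C11 is the direct neighbour of the reacting carbon C1. The step drawn here, read from left to right, is a loss of dihydrogen from a cyclohexa-1,4-diene to an arene.

The six-membered ring of the reactant runs C11, C8, C10, C2, C3, C1 and back to C11. It holds two double bonds, C8-C11 and C3-C2, opposite each other, and two methylene carbons, C1 and C10, also opposite each other. Each methylene carbon bears two hydrogens, and one on each is named here after its carbon: H1 on C1 and H10 on C10. C1 lies between C11, which carries the aryl ring, and C3, which bears one hydrogen. C10 lies between C8 and C2, and each of those bears one hydrogen. No bond of the aryl ring changes, and neither does the single bond that joins that ring to C11.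

Two carbon-hydrogen bonds break, H10-C10 and C1-H1, and one bond forms, H10-H1: the two named hydrogens leave the ring as dihydrogen. No carbon-carbon bond of the ring breaks. Four ring bonds gain double-bond character: C10-C8 and C10-C2 on either side of C10, and C11-C1 and C1-C3 on either side of C1. The other two ring bonds, C8-C11 and C3-C2, are the drawn double bonds, and they give up double-bond character.

What is new in the product `Fc1cc(F)cc(-[c:11]2[cH:8][cH:10][cH:2][cH:3][cH:1]2)c1` is a second benzene ring, built from the six ring carbons of the diene, with C1 and C10 each now bearing one hydrogen.

Both barriers count from the reactant at its lowest located minimum, at B3LYP-D3(BJ)/def2-SVP, with geometries and harmonic frequencies of that level, as an ideal gas at 298.15 K and 1 atm; in this class one molecule passes through the saddle point. A Gibbs free energy of activation adds to the electronic barrier the changes in zero-point energy, thermal enthalpy and, times minus the temperature, entropy. The barrier goes from 46.3 kcal/mol in electronic energy to 42.5 kcal/mol in free energy: by -3.8 kcal/mol. Over 74 counted reactions of the class: a median of -4.0 kcal/mol, -4.3 kcal/mol to -3.5 kcal/mol for four in five; here it lies inside that range. Among these reactions a correction of -4.0 kcal/mol brought the electronic barrier to the one in free energy, within a margin of 0.5 kcal/mol, in at least four cases in five. 46.3 kcal/mol less 4.0 kcal/mol leaves 42.3 kcal/mol; computed: 42.5 kcal/mol; the gap, 0.2 kcal/mol, lies inside the margin.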